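`C=[CH:8][CH:5](C)[C:2](C)=[O:9].[OH2:4]>>C=[CH:8][C:2](C)([OH:9])[CH:5](C)[OH:4]`

Of the three places along the path, is the oxygen of the ketone group most negative at the transition state?

As drawn, a methyl ketone with a vinyl group on its neighbouring carbon meets one molecule of water, and the product is a diol that keeps the vinyl group. C2-C8, C5-O4 and O9-H4 form, while C5-C8 and O4-H4 break. For the ketone and the water, where the path begins, the two partners lie side by side in one complex.

Reactant end of the path, transition state, product end: in that order, the named atoms' IAO charges, at B3LYP-D3(BJ)/def2-SVP, in e: C8 -0.12, -0.15, -0.14; C5 -0.14, 0.11, 0.10; O4 -0.69, -0.66, -0.54; H4 0.35, 0.33, 0.34; O9 -0.43, -0.67, -0.55; C2 0.41, 0.27, 0.23.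

O9 is the oxygen of the ketone group, drawn with a double bond to C2 on the left and as a hydroxyl oxygen on the right, and of the three places it is at the transition state that O9 is most negative: by 0.24 e against the reactant end of the path, by 0.12 e against the product end. C5 is the carbon between the vinyl group and the ketone group; it also bears a methyl group, and among the named atoms C5 has become more positive by 0.25 e on the way to the transition state, more than any other. As for the water molecule set against the ketone, neither partner's net charge reaches 0.05 e at the transition state.

Bond by bond, the Wiberg order (IAO basis, at B3LYP-D3(BJ)/def2-SVP) at the reactant end of the path, the transition state, the product end: C2-C8 0.01, 0.75, 0.99; C5-O4 0.00, 0.18, 0.95; O9-H4 0.02, 0.18, 0.83; C5-C8 1.00, 0.26, 0.00; O4-H4 0.85, 0.70, 0.03; C2-O9 1.83, 1.20, 0.96.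

The synchronicity at the transition state is 0.60: it is counted only over the bonds that form or break (C2-C8, C5-O4, O9-H4, C5-C8 and O4-H4), not over those that only change their order, and 1 would mean that all of them have gone through the same share of their change in bond order.

The Wiberg orders of an atom's own changing bonds, summed at the reactant end of the path, then at the transition state, then at the product end: O9 (O9-H4 and C2-O9): 1.85, 1.38, 1.79, with its lowest value at the transition state; C5 (C5-O4 and C5-C8): 1.00, 0.44, 0.95, with its lowest value at the transition state.

Where a labelled atom with two or more changing bonds is more negative at the transition state than at either end of the path, the sum of these bonds' orders is lowest at the transition state, by 0.10 or more against both ends, in 95 of every 100 such atoms in the steps computed for this set as this one was, neither lowest nor highest by that much in 5, and highest in 0; O9 belongs to the 95 with the lowest sum at the transition state.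

The reacting atoms of the ketone and the water close a ring of six atoms at the transition state, and to reach it the calculation gives a 66.0 kcal/mol barrier in electronic energy above the separated molecules at ωB97M-V/def2-TZVP//B3LYP-D3(BJ)/def2-SVP in the gas phase.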